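All four paths start from the same two molecules, the chlorodiene `Cl/[CH:6]=[CH:5]\[CH:9]=[CH2:7]` and the bromoenone `O=C1CC[CH:8]=[C:1]1Br`. In the diene, C6 bears the chlorine and C7 is the methylene end, with C5 and C9 between them. In the enone, a ring of five atoms, C1 bears the bromine and stands next to the carbonyl carbon, and C8 is its partner in the double bond. In every path the reacting atoms form a ring of six atoms at the transition state, two new carbon-carbon bonds form, and the product holds a new ring of six atoms joined to the old ring of five.

Where do the paths part? One fork is the choice of partners. In the two ortho paths C7-C8 forms and C6-C1 forms, which puts the chlorine-bearing carbon next to the bromine-bearing one, as in `O=C1CC[C@@H:8]2[CH2:7][CH:9]=[CH:5][C@@H:6](Cl)[C@:1]12Br`. In the two meta paths C7-C1 forms and C6-C8 forms, as in `O=C1CC[C@@H:8]2[C@H:6](Cl)[CH:5]=[CH:9][CH2:7][C@:1]12Br`. The other fork is the approach, endo or exo, and it shows in the products only as the configuration at C6. The open questions follow from this. How evenly do the two new bonds close in each path, how high is each barrier, and how large is the spread among the four?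

How far apart are the ends at the endo ortho saddle point? The optimised structure has lengths of 1.89 Å for C7-C8 and 2.92 Å for C6-C1 at the transition state of the endo ortho path. For what is said on progress, bond orders are Wiberg bond orders in the IAO basis, at B3LYP-D3(BJ)/def2-SVP. By that measure, at the transition state of the endo ortho path, C7-C8 is further along than C6-C1.

What does the exo ortho path do with the same two bonds? Its saddle point shows lengths of 2.09 Å for C7-C8 and 2.46 Å for C6-C1 at the transition state of the exo ortho path, and C7-C8 is further along than C6-C1 at the transition state of the exo ortho path.

Now the partners are exchanged. In the exo meta path, C6-C8 at the transition state of the exo meta path, 2.22 Å, is shorter than C7-C1, 2.32 Å. In the endo meta path the geometry has lengths of 2.46 Å for C7-C1 and 2.09 Å for C6-C8 at the transition state of the endo meta path, and at the transition state of the endo meta path, C6-C8 is further along than C7-C1.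

How even is the bond making across the four? Side by side, the paths stand in rising order of the synchronicity at the transition state: the endo ortho path, 0.44; the endo meta path, 0.71, and the exo ortho path, 0.73, about the same; the exo meta path, 0.87. As to where the saddle points lie along the way, the transition state is early in all four paths.

How high are the barriers? A word on the convention comes ahead of the energies: what follows is electronic energy at ωB97M-V/def2-TZVP on geometries from B3LYP-D3(BJ)/def2-SVP in the gas phase wherever nothing else is named, with each barrier counted from the separated molecules. The endo ortho path has a barrier of 29.4 kcal/mol in electronic energy above the separated molecules at ωB97M-V/def2-TZVP//B3LYP-D3(BJ)/def2-SVP in the gas phase on the endo ortho path. The exo ortho path comes to a barrier of 28.0 kcal/mol in electronic energy above the separated molecules at ωB97M-V/def2-TZVP//B3LYP-D3(BJ)/def2-SVP in the gas phase on the exo ortho path. The exo meta path shows a barrier of 28.9 kcal/mol in electronic energy above the separated molecules at ωB97M-V/def2-TZVP//B3LYP-D3(BJ)/def2-SVP in the gas phase on the exo meta path. Among the four, the lowest barrier in electronic energy above the separated molecules at ωB97M-V/def2-TZVP//B3LYP-D3(BJ)/def2-SVP in the gas phase in the series is 26.3 kcal/mol, on the endo meta path. The spread comes out as a range of 3.1 kcal/mol between the lowest and the highest value of the barrier in electronic energy above the separated molecules at ωB97M-V/def2-TZVP//B3LYP-D3(BJ)/def2-SVP in the gas phase in the series.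

What do the products have to say? The calculation places them in rising order of the reaction energy in electronic energy between the separate, relaxed molecules of the two sides at ωB97M-V/def2-TZVP//B3LYP-D3(BJ)/def2-SVP in the gas phase: the endo meta path, -44.2 kcal/mol; the exo meta path, -42.8 kcal/mol; the endo ortho path, -41.3 kcal/mol, and the exo ortho path, -40.7 kcal/mol, about the same.

Which path does the computed verdict name? At ωB97M-V/def2-TZVP, the endo meta path is favoured over the exo ortho path, of the paths computed. Three of every four levels tried name this same winner, and the remaining ones name another. For a look at the geometry's own level, the endo meta path has a barrier of 18.6 kcal/mol in electronic energy above the separated molecules at B3LYP-D3(BJ)/def2-SVP in the gas phase on the endo meta path, and the exo ortho path has a barrier of 19.8 kcal/mol in electronic energy above the separated molecules at B3LYP-D3(BJ)/def2-SVP in the gas phase on the exo ortho path. For the gap behind the verdict, from the exo ortho path to the endo meta path the barrier in electronic energy above the separated molecules at ωB97M-V/def2-TZVP//B3LYP-D3(BJ)/def2-SVP in the gas phase goes down by 1.7 kcal/mol, from 28.0 kcal/mol to 26.3 kcal/mol.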